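`Br[C:6]#[N+:4][O-:8].FC(F)(F)[CH:3]=[O:7]`

Which of the bonds C6-O7, O8-C3, C6-N4 and O7-C3 have to be made, and which give up bond order, in `Br[C:6]#[N+:4][O-:8].FC(F)(F)[CH:3]=[O:7]>>FC(F)(F)[C@H:3]1[O:8][N:4]=[C:6](Br)[O:7]1`? The step drawn here, read from left to right, is a 1,3-dipolar cycloaddition of a nitrile oxide to a carbonyl group. C6-O7 and O8-C3 form. The triple bond C6-N4 becomes a double bond, and O7-C3 drops to a single bond. No bond breaks.

What are the two molecules? `[O-:8][N+:4]#[C:6]Br` is the nitrile oxide, a chain that runs from bromine through C6 and N4 to O8. C6 carries the bromine and is triple-bonded to N4. N4 bears the formal plus charge and O8 the formal minus charge. `[O:7]=[CH:3]C(F)(F)F` is trifluoroacetaldehyde. Its C3 carries a hydrogen and a trifluoromethyl group and is double-bonded to O7.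

Which atoms meet? The two ends of the dipole, C6 and O8, meet the two atoms of the carbonyl group: C6 is paired with O7, and O8 with C3. Of the five reacting atoms, C6 and C3 carry substituents, while N4, O8 and O7 carry none.

What shape does the saddle point have? There the reacting atoms form a ring of five atoms.

What is new in the product `FC(F)(F)[C@H:3]1[O:8][N:4]=[C:6](Br)[O:7]1`? It has a five-membered ring with two oxygens, one nitrogen and two carbons, closed by the two new bonds, and it has no formal charges. C6 now bears bromine, O7 and a double bond to N4. C3 is now a stereocentre with a hydrogen, the trifluoromethyl group and two ring oxygens.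

The geometries come from B3LYP-D3(BJ)/def2-SVP; the barriers, electronic energies in the gas phase, count from the separated molecules. 4.6 kcal/mol at B3LYP-D3(BJ)/def2-SVP, 6.3 kcal/mol at ωB97M-V/def2-TZVP: this step's barrier moves by +1.7 kcal/mol between the two. For that change the class's median is +2.0 kcal/mol over 42 steps computed alike; eight of ten lie between +1.5 kcal/mol and +2.7 kcal/mol; this step lies inside that span. For a next step of this class computed alike: add the class's median to the barrier at B3LYP-D3(BJ)/def2-SVP and allow for 0.7 kcal/mol: in eight of ten or more of these steps the sum lay that near the barrier at ωB97M-V/def2-TZVP. On this step itself 4.6 kcal/mol with the median added gives 6.6 kcal/mol, 0.3 kcal/mol from the 6.3 kcal/mol at ωB97M-V/def2-TZVP: within that allowance; taken as it is, the barrier at B3LYP-D3(BJ)/def2-SVP misses that at ωB97M-V/def2-TZVP by 1.7 kcal/mol; this step is one of the 42 steps counted.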